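Let us put on the board what the forecaster could see, and what not. It had the drawn reaction, `C[C:9](=O)[O:7][CH2:4][CH:2](N)O>>C[C:9](=O)[CH:2](N)O.[O:7]=[CH2:4]`, the list of bonds that change, and the question asked. It had no length, no bond order and no energy from any calculation.

We read the drawing ourselves. The reactant `C[C:9](=O)[O:7][CH2:4][CH:2](N)O` is an acetate ester. The carbonyl carbon C9 is bonded to the ester oxygen O7, O7 to the methylene carbon C4, and C4 to C2, the carbon that bears the amino group and the hydroxyl group. On the product side we find `C[C:9](=O)[CH:2](N)O` and `[CH2:4]=[O:7]`. C2-C9 forms, C2-C4 breaks, C9-O7 breaks, and C4-O7 rises to a double bond. The four reacting atoms, C2, C4, O7 and C9, make a ring of four atoms at the transition state.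

Now the forecaster's reasoning. The forecaster reasoned that a tight four-atom arrangement with several bonds reorganising should be costly. It reasoned that no proton transfer would ease the electron flow, and that nothing in the substrate would bring the cost down. The forecaster thought that the lone pairs on nitrogen and oxygen would stabilise positive character at C2 as its bond to C4 lengthens, and that this help should count for only a small part. The forecaster judged the acyl-oxygen bond to be strong and O7 to be a poor leaving partner. It expected both breaking bonds to be stretched at the transition state. C2-C4 was thought to be weakened by the heteroatoms on C2, and C9-O7 was expected to be partly retained while the new contact between C2 and C9 builds. The forecaster argued that the products should win only the C2-C9 single bond and one carbon-oxygen π bond against two single bonds given up, and that this balance should push the transition state toward the product side.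

The energies are electronic energies at B3LYP-D3/TZVP in the gas phase, each side as the set optimised it, each molecule on its own: the energies and the saddle point come from the RGD1 data set, which assigned the saddle point to this reaction with a trained classifier and reports no path followed from it at a DFT level. Ours are the bond orders (Wiberg, IAO basis) and the IAO charges, at B3LYP-D3(BJ)/def2-SVP on the set's geometries.

We begin with the geometry of the four-atom ring. The optimised saddle point has C2-C4 at 2.28 Å at the transition state. On that carbon-carbon distance, the forecast of 2.15 Å for C2-C4 was 0.13 Å too short, which counts as a hit. Opposite it in the ring is the acyl-oxygen bond, and here we find C9-O7 at 1.84 Å. The forecast of 1.95 Å for C9-O7 was 0.11 Å too long, which counts as a hit. For the bond that closes the ring, the structure shows C2-C9 at 2.20 Å.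

Then we ask how high the saddle point stands. The calculation gives a 96.2 kcal/mol barrier above the reactant. For this height, the blind forecast of 72.0 kcal/mol for the barrier was 24.2 kcal/mol too low. Between the two sides we read a reaction energy that comes to 30.0 kcal/mol. For the back reaction, ketone plus formaldehyde, there is a reverse barrier of 66.2 kcal/mol above the separate products.

What remains is how far each bond has come in the one picture at the saddle point. For the two breaking bonds: C2-C4 has made 69% of its change in bond order at the transition state, and C9-O7 has made 67% of its change in bond order. For the forming one, C2-C9 has made 32% of its change in bond order. On average the three forming and breaking bonds stand at 56% of their change in bond order. As to where the saddle point lies between the two sides, the blind forecast that the transition state would be late does not hold: the saddle point is central.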